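`COC(=O)C[N+:4](=[CH2:6])[O-:3].N#CC[N:5]=[CH2:8]`

Five atoms make the ring I care about: O3, N4, C6, N5 and C8. That is two carbons, two nitrogens and one oxygen. I write the step down so that I can read it. Here it is as drawn: `COC(=O)C[N+:4](=[CH2:6])[O-:3].N#CC[N:5]=[CH2:8]>>COC(=O)C[N:4]1[CH2:6][N:5](CC#N)[CH2:8][O:3]1`.

As drawn, from left to right, this step is a 1,3-dipolar cycloaddition of a nitrone to an imine.

I read the left side now. N4 carries a formal plus charge and O3 a formal minus charge. N4 is bonded to three atoms: O3, the methylene carbon C6 through a double bond, and a methylene carbon that carries the ester group. That is one partner. In the other partner, N5 is double-bonded to the methylene carbon C8, and N5 bears the cyanomethyl group.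

Then I read the right side. The ring is closed: N4 is joined to C6, C6 to N5, N5 to C8, C8 to O3, and O3 back to N4. The formal charges are gone. N5 now sits between C6 and C8. O3 now sits between N4 and C8. N4 still holds the carbon with the ester group, and N5 still holds the cyanomethyl group. Both of these groups stand outside the ring.

Now I count what has to happen. C6-N5 forms. O3-C8 forms. Those are the two new bonds. C6-N4 drops to a single bond. N5-C8 drops to a single bond. I commit to that list and move on.

Time for numbers, and I fix the terms. The setting, unless another is named: electronic energy, B3LYP-D3(BJ)/def2-SVP, the gas phase, with a barrier measured from the complex of the two partners. Alongside that, bond orders are Wiberg bond orders in the IAO basis. The two atom pairs to watch are C6 with N5 and O3 with C8. At 2% of the stretch of the path in which the bonds change, the electronic energy at B3LYP-D3(BJ)/def2-SVP in the gas phase is 4.8 kcal/mol above the complex of the two partners, with C6-N5 at 2.82 Å (bond order 0.04), O3-C8 at 2.51 Å (0.08).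

Where does the transition state lie? The transition state comes at 61% of the stretch of the path in which the bonds change.

How high does it stand? The calculation hands me a 14.7 kcal/mol barrier above the complex of the two partners, in electronic energy at B3LYP-D3(BJ)/def2-SVP in the gas phase. Beside it stands a 14.7 kcal/mol barrier above the complex of the two partners, in electronic energy at ωB97M-V/def2-TZVP//B3LYP-D3(BJ)/def2-SVP in the gas phase.

How far have the two forming bonds changed at that point? At the transition state the two forming bonds stand, on average, at 42% of their change in bond order; under 40% counts as early and over 60% as late, so it is central; the per cent of the stretch measures something else, the place on the way.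

The transition state has the exo shape: the cyanomethyl group on N5 points away from N4. The path runs in one stage.

Now I return to C6-N5 and O3-C8. At 76% of the stretch of the path in which the bonds change, the electronic energy at B3LYP-D3(BJ)/def2-SVP in the gas phase is 9.7 kcal/mol above the complex of the two partners, with C6-N5 at 1.89 Å (bond order 0.64), O3-C8 at 1.76 Å (0.67).

At 76% of that stretch the path is not yet at its end: the energy there lies 27.6 kcal/mol above the minimum at the product end of the path. The calculation gives a -17.9 kcal/mol reaction energy between the minima at the two ends of the path, in electronic energy at B3LYP-D3(BJ)/def2-SVP in the gas phase.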